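Student: Given the reaction `COc1ccc([C:3]#[N+:8][N-:2]C)cc1.CO[C:9]#[CH:5]>>COc1ccc(-[c:3]2[n:8][n:2](C)[c:9](OC)[cH:5]2)cc1`, which bonds have to be made and broken here, and how high is the barrier?

Tutor: Two bonds have to be made, C3-C5 and N2-C9. The step drawn here, read from left to right, is a 1,3-dipolar cycloaddition of a nitrile imine to an alkyne. Start with the molecule that holds the three-atom chain, `COc1ccc([C:3]#[N+:8][N-:2]C)cc1`. The chain runs C3, N8, N2. C3 carries a benzene ring with a methoxy group at the para position, and a triple bond joins C3 to N8. N8 holds the formal positive charge. N2 holds the formal negative charge, carries a methyl group and is linked to N8 by a single bond. The partner, `CO[C:9]#[CH:5]`, is methoxyacetylene: a triple bond joins C5 to C9, C9 carries a methoxy group through its oxygen, and C5 carries one hydrogen. C3 and N2 are the two ends of the chain, so each new bond runs from one end of the chain to one alkyne carbon. In `COc1ccc(-[c:3]2[cH:5][c:9](OC)[n:2](C)[n:8]2)cc1` the new bonds close a five-membered ring, a pyrazole, with its atoms in the order C3, N8, N2, C9, C5; C3 now bears the methoxyphenyl ring, N2 the methyl group, C9 the methoxy group, C5 the hydrogen, and N8 no substituent. Nothing breaks outright: C3-N8 and C5-C9, drawn triple in the reactants, are ring bonds in the product. Both formal charges are gone.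

Both barriers are electronic energies in the gas phase, counted from the complex of the two partners, on geometries from B3LYP-D3(BJ)/def2-SVP. 9.6 kcal/mol at B3LYP-D3(BJ)/def2-SVP, 11.8 kcal/mol at ωB97M-V/def2-TZVP: this step's barrier moves by +2.2 kcal/mol between the two. In its class the 121 steps computed alike have a median move of +1.7 kcal/mol; between +0.7 kcal/mol and +2.5 kcal/mol fall eight of ten moves: this step lies inside that span. Take what B3LYP-D3(BJ)/def2-SVP gives for the barrier of a next step computed alike, add the class's median, and the result estimates the ωB97M-V/def2-TZVP barrier within an allowance of 1.0 kcal/mol: eight of ten or more of the steps counted came within the allowance. This step's own barriers, 9.6 kcal/mol at B3LYP-D3(BJ)/def2-SVP and 11.8 kcal/mol at ωB97M-V/def2-TZVP, differ by 2.2 kcal/mol; the median puts the sum at 11.3 kcal/mol, a distance of 0.5 kcal/mol: within the allowance. This step is itself among the 121 steps counted.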